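`C[C:1](=O)[O:7]/[CH:3]=[N:4]/c1ccccc1>>C[C:1](=O)[N:4](c1ccccc1)[CH:3]=[O:7]`

`C[C:1](=O)[O:7]/[CH:3]=[N:4]/c1cccc(C#N)c1>>C[C:1](=O)[N:4](c1cccc(C#N)c1)[CH:3]=[O:7]`

The pair shown is made of two reactions of a single class: from left to right as drawn, a Mumm rearrangement each time.

The same four labelled atoms carry the change in the phenyl member and in the 3-cyanophenyl member: C1, C3, N4 and O7. On the left-hand side of each reaction stands one molecule, in which the acetyl carbon C1 is bonded to O7, O7 to C3, and C3 by a double bond to N4, with one hydrogen on C3 and an aryl ring on N4. On the right-hand side stands one molecule again, in which N4 is bonded to three carbons: the acetyl carbon C1, the formyl carbon C3 and the aryl ring. N4-C1 is the new bond on the right-hand side, and O7-C1 is lost. C3-O7 rises to a double bond, and C3-N4 drops to a single bond. The one group changed from one member to the other is the aryl ring on N4: a plain ring in the phenyl member, a ring with a cyano group at the meta position in the 3-cyanophenyl member. On both sides this ring sits directly on N4, an atom whose bonds change, and the cyano group stands further off, on a ring carbon two bonds from the carbon attached to N4.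

The reaction energies compared are electronic ones, for the gas phase; the structures of reactants and products were optimised once, at B3LYP-D3(BJ)/def2-SVP, and both levels use them; two reaction energies within 1.0 kcal/mol of each other are too close to call; otherwise the more negative one is named as the lower; for both members the reaction energy is taken between the reactant and the product, each at its lowest located minimum, right-hand side less left-hand side. At M06-2X/def2-TZVP, -15.0 kcal/mol is computed as the reaction energy of the phenyl member, -13.4 kcal/mol as that of the 3-cyanophenyl member; the difference comes to 1.6 kcal/mol, and the lower value belongs to the phenyl member. At ωB97M-V/def2-TZVP the phenyl member shows a reaction energy of -16.4 kcal/mol, the 3-cyanophenyl member one of -14.6 kcal/mol; the two differ by 1.8 kcal/mol, with the phenyl member the lower. Run the 3-cyanophenyl member's reaction forwards and the phenyl member's backwards, on paper: the energy of that exchange is the 3-cyanophenyl member's reaction energy less the phenyl member's. From M06-2X/def2-TZVP to ωB97M-V/def2-TZVP, -1.4 kcal/mol is the shift of the phenyl member's reaction energy and -1.2 kcal/mol that of the 3-cyanophenyl member's; with its sign, the difference is +1.6 kcal/mol before and +1.8 kcal/mol after the change, 0.2 kcal/mol apart. From 109 reactions of this class 136 pairs were formed and counted: the median sizes are 0.3 kcal/mol for the shift of a reaction energy and 0.2 kcal/mol for the change of a difference; in eight pairs out of ten the change stays at 1.0 kcal/mol or less; a lower member can be named at M06-2X/def2-TZVP in 103 pairs: at ωB97M-V/def2-TZVP the same member is lower in 102, the other in none, and the call is too close in 1; this pair is part of that count. On a further pair from this class, the difference at M06-2X/def2-TZVP serves as the estimate at ωB97M-V/def2-TZVP, to within 1.0 kcal/mol eight times out of ten; of the 103 ranked pairs the ranking survives in 102; for a single reaction energy the median shift is 0.3 kcal/mol, above the difference's 0.2 kcal/mol yet under two times that; whether either level is right in itself, these counts do not say. The rule, applied to this pair, misses by 0.2 kcal/mol, within the 1.0 kcal/mol allowed; at M06-2X/def2-TZVP as at ωB97M-V/def2-TZVP, the lower reaction energy belongs to the phenyl member.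

How often such an estimate holds was counted on some computed cases of the class; for further cases it may hold less often.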